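`Clc1ccccc1[C:7]#[N+:5][O-:9].CCO[C:6]#[CH:4]`

An ortho-chlorophenyl ring sits on C7 and an ethoxy group sits on C6 in `Clc1ccccc1[C:7]#[N+:5][O-:9].CCO[C:6]#[CH:4]>>CCO[c:6]1[o:9][n:5][c:7](-c2ccccc2Cl)[cH:4]1`. C7 is triple-bonded to N5, which carries a formal positive charge, and O9 on N5 carries a formal negative charge. C4, at the other end of the triple bond to C6, bears one hydrogen. The bonds C7-C4 and O9-C6 form. A five-membered ring closes, with C7, N5, O9, C6 and C4 as its members. The step drawn here, read from left to right, is a 1,3-dipolar cycloaddition of a nitrile oxide to an alkyne.

From the structures one would expect the ethoxy group to push electron density onto C4. C4 should then be the nucleophilic end of the alkyne, while C6 should be the electrophilic end. The forecaster reasoned that C7 is the electrophilic end of the dipole and that O9 carries the nucleophilic charge. The two polarizations should pair C4 with C7 and C6 with O9. That pairing should lower the barrier relative to an unactivated alkyne. The forecaster reasoned that two pi bonds are traded for two sigma bonds. An aromatic ring would be gained as well, which should make the step exothermic.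

The first question is the height of the transition state, where the reacting atoms form a ring of five atoms. The setting, unless another is named: electronic energy, ωB97M-V/def2-TZVP//B3LYP-D3(BJ)/def2-SVP, the gas phase, with a barrier measured from the separated molecules. The calculation gives a barrier of 13.4 kcal/mol at ωB97M-V/def2-TZVP//B3LYP-D3(BJ)/def2-SVP in the gas phase, in electronic energy, above the separated molecules. On the height of this climb: the blind forecast of 11.0 kcal/mol for the barrier in electronic energy above the separated molecules at ωB97M-V/def2-TZVP//B3LYP-D3(BJ)/def2-SVP in the gas phase turned out 2.4 kcal/mol too low.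

The count can also start at the complex that the two partners form. From that minimum the climb comes out as a barrier of 18.8 kcal/mol at ωB97M-V/def2-TZVP//B3LYP-D3(BJ)/def2-SVP in the gas phase, in electronic energy, above the complex of the two partners. The distance between the two zeros can be read at the level of the geometries. Counted from the complex of the two partners the barrier in electronic energy at B3LYP-D3(BJ)/def2-SVP in the gas phase is 7.3 kcal/mol higher than counted from the separated molecules. Keep basis-set superposition in mind: with a double-zeta basis, partners that sit close use each other's basis functions, so the complex and the saddle point both come out a few kcal/mol too low relative to the separated molecules. The next thing to vary is the level of theory, with the structures kept in place.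

Level after level on the same structures (the saddle point and the minima on both sides, from B3LYP-D3(BJ)/def2-SVP), the barrier in electronic energy above the separated molecules in the gas phase reads 8.0 kcal/mol at B3LYP-D3(BJ)/def2-SVP, 13.7 kcal/mol at M06-2X/6-311+G(d,p), 11.6 kcal/mol at M06-2X/6-31G(d), 15.3 kcal/mol at ωB97X-D/def2-TZVP and 13.4 kcal/mol at ωB97M-V/def2-TZVP. Taking the shifts in turn, set against B3LYP-D3(BJ)/def2-SVP, M06-2X/6-31G(d)//B3LYP-D3(BJ)/def2-SVP raises the barrier, counted from the separated molecules, by 3.6 kcal/mol; both barriers are in electronic energy in the gas phase. Next, set against B3LYP-D3(BJ)/def2-SVP, M06-2X/6-311+G(d,p)//B3LYP-D3(BJ)/def2-SVP raises the barrier, counted from the separated molecules, by 5.7 kcal/mol; both barriers are in electronic energy in the gas phase. Finally, set against B3LYP-D3(BJ)/def2-SVP, ωB97X-D/def2-TZVP//B3LYP-D3(BJ)/def2-SVP raises the barrier, counted from the separated molecules, by 7.3 kcal/mol; both barriers are in electronic energy in the gas phase.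

The path ends at the product `CCOc1cc(-c2ccccc2Cl)no1`. The step has a -86.0 kcal/mol reaction energy at ωB97M-V/def2-TZVP//B3LYP-D3(BJ)/def2-SVP in the gas phase, in electronic energy, between the minima at the two ends of the path. It also has a -79.0 kcal/mol reaction energy at B3LYP-D3(BJ)/def2-SVP in the gas phase, in electronic energy, between the minima at the two ends of the path. The two sides show a -93.2 kcal/mol reaction energy at ωB97M-V/def2-TZVP//B3LYP-D3(BJ)/def2-SVP in the gas phase, in electronic energy, between the separate, relaxed molecules of the two sides. The blind forecast of -68.0 kcal/mol for the reaction energy in electronic energy between the separate, relaxed molecules of the two sides at ωB97M-V/def2-TZVP//B3LYP-D3(BJ)/def2-SVP in the gas phase turned out 25.2 kcal/mol too high.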